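The bonds to be made and broken are read off the labelled reaction `COC[C:2](=[CH2:6])[N-:8][N+:3]#[C:7]C>>COC[C:2]1=[N:8][N:3]=[C:7](C)[CH2:6]1`. As drawn, from left to right, this step is a 1,5-electrocyclisation of an N-vinyl nitrile imine. The reactant `[CH2:6]=[C:2](COC)[N-:8][N+:3]#[C:7]C` is a single open-chain molecule, neutral overall, with a formal negative charge on N8 and a formal positive charge on N3. Its reacting atoms form the chain C6, C2, N8, N3, C7, and three atoms separate the two chain ends. C6 is a terminal methylene carbon, joined by a double bond to C2. C2 also bears a methoxymethyl group, and its remaining bond goes to N8. N8 has two neighbours, C2 and N3. N3 in turn has two neighbours, N8 and C7, and is joined to C7 by a triple bond. C7 bears a methyl group. Neither nitrogen carries a hydrogen or a substituent in either structure. The reactant contains no ring. The one bond that has to be made is C7-C6, which joins the two chain ends. No bond has to be broken; the other changes are changes of bond order. C2-C6 drops to a single bond, N8-C2 rises to a double bond, and C7-N3 drops from a triple to a double bond. The link between the two nitrogens is drawn as a single bond on both sides of the arrow. The product `COC[C:2]1=[N:8][N:3]=[C:7](C)[CH2:6]1` is a neutral five-membered ring of C2, N8, N3, C7 and C6, with no formal charges; C6 is now a ring methylene carbon between C2 and C7, while C2 retains the methoxymethyl group and C7 the methyl group. B3LYP-D3(BJ)/def2-SVP, gas phase, for energies, geometries and harmonic frequencies alike; in this class one molecule passes through the saddle point, and both barriers count from the reactant at its lowest located minimum. Vibrations keep half a quantum each even at absolute zero: the zero-point energy; its change on the way to the saddle point goes into the barrier. This reaction's barrier: 17.4 kcal/mol in electronic energy, 16.5 kcal/mol with zero-point energy; the correction is -0.9 kcal/mol. 99 reactions counted for the class: a median correction of -0.7 kcal/mol, four in five between -0.8 kcal/mol and -0.5 kcal/mol. Among these reactions a correction of -0.7 kcal/mol brought the electronic barrier to the one with zero-point energy, within a margin of 0.2 kcal/mol, in at least four cases in five. Here: 16.7 kcal/mol with the median correction, 16.5 kcal/mol by the calculation: 0.2 kcal/mol apart, inside the margin.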